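`C=[N:7][CH2:3][N:1](C)[CH3:4]`

The bonds to make and break, C4-N7, C4-N1 and C3-N7, stand in the drawn reaction `C=[N:7][CH2:3][N:1](C)[CH3:4]>>C[N:1]=[CH2:3].C=[N:7][CH3:4]`. The class of this step gathers steps that start from one molecule, drawn from a public data set and recomputed alike, in each of which, as here, a carbon-nitrogen bond forms, two carbon-nitrogen bonds break and a carbon-nitrogen single bond becomes a double bond. The sorting looks at the changing bonds and at which of them share an atom, at nothing beyond in the molecule; the members hold up to 10 non-hydrogen atoms.

The starting material is a single open-chain molecule, uncharged as drawn, with its two nitrogens linked through the methylene carbon C3. N7 is an imine nitrogen: it carries a double bond to a terminal methylene carbon, a single bond to C3, and no hydrogen. N1 is a tertiary amine nitrogen: it bears C3, the methyl carbon C4 and a second methyl group that has no label. C3 carries two hydrogens and C4 carries three. In this one step, C4-N1 breaks and C4-N7 forms, so the methyl carbon C4 ends up on N7. C3-N7 breaks, which cuts the molecule in two, and C3-N1 rises to a double bond. At the saddle point the reacting atoms form a ring of four atoms. The products are two separate molecules of one imine, each with a nitrogen that bears a methyl group and a double bond to a methylene carbon.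

Both barriers are electronic energies in the gas phase, counted from the minimum at the reactant end of the path, on geometries from B3LYP-D3(BJ)/def2-SVP. The barrier of this step: 83.8 kcal/mol at B3LYP/def2-SVP; 82.5 kcal/mol at B3LYP-D3(BJ)/def2-SVP; the move, -1.3 kcal/mol. Among the 162 steps of its class computed alike the median move is -0.7 kcal/mol; between -1.6 kcal/mol and +0.2 kcal/mol lie eight of ten: this step lies inside that span. A median move of -0.7 kcal/mol is less than the scatter around it: the allowance counts for more than the median; what carries over to a next step computed alike is the barrier at B3LYP/def2-SVP plus the class's median, with an allowance of 0.9 kcal/mol, as an estimate of the barrier at B3LYP-D3(BJ)/def2-SVP: eight of ten or more of the counted steps lay inside. Left as it stands, this step's 83.8 kcal/mol at B3LYP/def2-SVP lies 1.3 kcal/mol from its barrier at B3LYP-D3(BJ)/def2-SVP; the class's median added gives a sum of 83.1 kcal/mol, 0.6 kcal/mol away: within the allowance. This step belongs to the 162 steps counted.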